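Notes to self on this ring opening. Start with the drawing, `O=[C:1]1[CH2:5][C@@H:3](C(=O)C(F)(F)F)[O:9]1`. The reactant is a ring of four atoms. C3 carries the trifluoroacetyl group and one hydrogen. C5 is a plain methylene next to it. C1 is the ring carbonyl carbon, and O9 is the ring oxygen that links C1 back to C3.

Two bonds break: C5-C1 and C3-O9. C5-C3 rises to a double bond, and O9-C1 rises to a double bond. The fragments that come out are carbon dioxide, `O=C=O`, and the ketone `[CH2:5]=[CH:3]C(=O)C(F)(F)F`, which keeps the trifluoroacetyl group on C3.

From these structures alone, one would expect the sequence to depend on which fragment could best carry developing charge. The forecaster reasoned that breaking C3-O9 would put partial positive character on C3 beside the acyl group, which it judged unfavourable. Breaking C5-C1 would instead put partial negative character on C5, and the forecaster mistakenly thought the acyl group on neighbouring C3 could delocalize it, though that saturated carbon blocks conjugation and leaves only an inductive pull. The departing carbon dioxide fragment should keep its share of the charge on its two oxygens. So the forecaster expected C5-C1 to lengthen ahead of C3-O9. The forecaster expected a central transition state with C5-C1 largely gone and C3-O9 still lengthening. The forecaster pictured one continuous stage with a single descent to products past the saddle. The forecaster reasoned that two single bonds would have to be substantially broken at the transition state, and it judged the height of the barrier on that ground.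

Now the path itself: what follows is electronic energy at B3LYP-D3(BJ)/def2-SVP in the gas phase wherever nothing else is named, with each barrier counted from the minimum at the reactant end of the path. The bond orders are of Wiberg's kind, in the IAO basis and the charges are IAO charges.

On the climb, the two ring bonds that break are what to look at: 52% into the stretch of the path in which the bonds change, the electronic energy at B3LYP-D3(BJ)/def2-SVP in the gas phase stands at 37.7 kcal/mol above the minimum at the reactant end of the path; C5-C1 is 1.76 Å long (bond order 0.62), C3-O9 is 2.07 Å long (0.32).

How high is the saddle? The calculation arrives at a barrier of 38.5 kcal/mol in electronic energy above the minimum at the reactant end of the path at B3LYP-D3(BJ)/def2-SVP in the gas phase. Right beside it goes a barrier of 44.8 kcal/mol in electronic energy above the minimum at the reactant end of the path at ωB97M-V/def2-TZVP//B3LYP-D3(BJ)/def2-SVP in the gas phase. The blind forecast of 37.0 kcal/mol for the barrier in electronic energy above the minimum at the reactant end of the path at B3LYP-D3(BJ)/def2-SVP in the gas phase came out 1.5 kcal/mol too low, which counts as a hit.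

Where does the saddle lie along the path? The transition state comes at 57% of the stretch of the path in which the bonds change. For its place on the path, the blind forecast that the transition state would be central holds: judged by how far the bond changes have come, the transition state is central.

Do the bonds change together or one after the other? Each ring bond has its own midpoint to compare: C5-C1 is half changed at 60% of the stretch of the path in which the bonds change, and C3-O9 is half changed at 43% of that stretch. C3-O9 is further along than C5-C1 at the transition state. The blind forecast that C5-C1 would change before C3-O9 along the path is one that the numbers lean against: they put C3-O9 ahead, though not by enough on every measure for a firm call.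

Past the saddle, the thing to check is what remains of the ring bonds close to the product end: 99% into the stretch of the path in which the bonds change, the electronic energy at B3LYP-D3(BJ)/def2-SVP in the gas phase stands at 10.0 kcal/mol above the minimum at the reactant end of the path; C5-C1 is 2.21 Å long (bond order 0.08), C3-O9 is 2.29 Å long (0.02).

Last item, the overall form of the path: the blind forecast that the path would run in one stage holds: along the path the bonds change in one stage.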